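What happens, bond by bond, in the step `FC[C:7](CF)=[O+:2][O-:4].Fc1cccc(C[OH:1])c1>>FC[C:7](CF)([O:2][OH:4])[O:1]Cc1cccc(F)c1`, and how high is its barrier?

C7-O1 has to form, O4-H1 has to form, and O1-H1 has to break. The step drawn here, read from left to right, is an addition of the O-H bond of a single water or alcohol molecule across a carbonyl oxide, computed in the gas phase. Partner A is `[O-:4][O+:2]=[C:7](CF)CF`, which bears O2, O4 and C7, and partner B is `[OH:1]Cc1cccc(F)c1`, which bears O1 and H1. As drawn, C7 carries two fluoromethyl groups and a double bond to O2; O2 bears a formal positive charge and O4 a formal negative one. O1 carries H1 and is joined to the methylene group attached to the fluorinated benzene ring. In the product, C7-O2 drops to a single bond and the former H1 stands on O4. The open questions are these: how long are the three bonds at the saddle point, how far has each one come, and how does H1 travel between the two oxygens?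

The optimised saddle point has 2.01 Å for C7-O1 and 1.42 Å for O4-H1 and 1.09 Å for O1-H1 at the transition state. How do the two bonds to H1 stand against each other? O4-H1 at the transition state, 1.42 Å, is longer than O1-H1, 1.09 Å. For scale, the ends of the path have O1-H1 measuring 0.99 Å at the reactant end of the path, then C7-O1 measuring 1.40 Å at the product end of the path and O4-H1 measuring 0.98 Å.

How far has each bond come? The charges are IAO charges and the bond orders are of Wiberg's kind, in the IAO basis, at B3LYP-D3(BJ)/def2-SVP. The bond order of C7-O1 at the transition state, 0.33, and that of O4-H1, 0.30, are about the same. Beside them stands O1-H1 with a bond order of 0.58 at the transition state. In terms of progress, C7-O1 has made 34% of its change in bond order, O4-H1 has made 24% of its change in bond order and O1-H1 has made 22% of its change in bond order. The three forming and breaking bonds have made 27% of their change in bond order on average. For the hydrogen transfer, at the transition state, O4-H1 and O1-H1 are about equally far along, and along the path O4-H1 and O1-H1 change together. The calculation assigns a synchronicity of 0.87 at the transition state. Where on the path does the saddle point lie? The saddle point is early, and the path has a single stage.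

Do the oxygens that meet H1 change in charge on the way to the saddle point? The calculation has -0.57 e on O1 at the reactant end of the path and -0.48 e on O1 at the transition state. For the receiving oxygen it has -0.46 e on O4 at the reactant end of the path and -0.46 e on O4 at the transition state.

How high is the barrier? The setting, unless another is named: electronic energy, ωB97M-V/def2-TZVP//B3LYP-D3(BJ)/def2-SVP, the gas phase, with a barrier measured from the separated molecules. The step has a -6.5 kcal/mol barrier in electronic energy above the separated molecules at ωB97M-V/def2-TZVP//B3LYP-D3(BJ)/def2-SVP in the gas phase. Beside it stands a 10.6 kcal/mol barrier in electronic energy above the complex of the two partners at ωB97M-V/def2-TZVP//B3LYP-D3(BJ)/def2-SVP in the gas phase. The separated molecules first bind to a complex that lies 17.1 kcal/mol below them; the saddle point lies above that complex and below the separated molecules: hence the minus sign.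

What does it cost to bend each partner into its shape at the saddle point? The electronic distortion energy of partner B at B3LYP-D3(BJ)/def2-SVP in the gas phase, 9.6 kcal/mol, is smaller than that of partner A, 16.4 kcal/mol. Set against these stands an electronic interaction energy of -36.0 kcal/mol between the two distorted partners at the transition state at B3LYP-D3(BJ)/def2-SVP in the gas phase.

Where does the step end? In the calculation it ends in `OOC(CF)(CF)OCc1cccc(F)c1`, with a -48.9 kcal/mol reaction energy in electronic energy between the separate, relaxed molecules of the two sides at ωB97M-V/def2-TZVP//B3LYP-D3(BJ)/def2-SVP in the gas phase.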